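The forecaster had the drawing alone: the structures, the bonds that change, the level and the medium, with no number from the calculation. The step as drawn is `C[Se@:3]([CH2:7][C:6](c1ccco1)=[CH2:1])=[O:5]>>C[Se:3][O:5][CH2:1][C:6](c1ccco1)=[CH2:7]`. As drawn, from left to right, this step is a [2,3]-sigmatropic rearrangement of an allylic sulfoxide or selenoxide (the Mislow-Evans type). In the reactant, selenium Se3 carries a methyl group, the oxygen O5 and the methylene carbon C7. C7 is joined to C6, which bears the furan ring and the alkene end C1. On the way to the product, C1-O5 forms and C7-Se3 breaks. C6-C7 rises to a double bond, C1-C6 drops to a single bond and Se3-O5 drops to a single bond.

The forecaster reasoned that a large and polarisable selenium atom would hold C7 by a weak, long bond that should stretch readily. It reasoned that the polarised bond between selenium and oxygen would make O5 nucleophilic enough to add to the unactivated alkene end at C1. The forecaster thought the furyl group would delocalise a small positive character expected at C6 during that attack, but this premise is mistaken: a nucleophile adding at C1 pushes electron density towards C6, not away from it. The forecaster expected a strong carbon-oxygen bond and a normal selenium-oxygen single bond to make the product considerably more stable than the reactant. The forecaster concluded that the step should release energy and that the transition state should sit on the reactant side of the path. From the structures one would then expect C7-Se3 to be only moderately stretched and C1-O5 to be still long. The forecaster pictured an early transition state with Se3, O5, C1, C6 and C7 in a ring of five atoms. The forecaster judged that the shift should go easily and put a figure on the barrier and on each of the two changing distances.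

The calculation links the two structures directly. The path has a single stage. How high is the saddle point? Energies are given in electronic energy at ωB97M-V/def2-TZVP//B3LYP-D3(BJ)/def2-SVP in the gas phase and a barrier is counted from the reactant at its lowest located minimum, unless something else is named. The climb comes out as a barrier of 16.2 kcal/mol at ωB97M-V/def2-TZVP//B3LYP-D3(BJ)/def2-SVP in the gas phase, in electronic energy, above the reactant at its lowest located minimum. The blind forecast of 13.0 kcal/mol for the barrier in electronic energy above the reactant at its lowest located minimum at ωB97M-V/def2-TZVP//B3LYP-D3(BJ)/def2-SVP in the gas phase lies 3.2 kcal/mol under the calculated value. For the step as a whole the calculation has a reaction energy of -15.8 kcal/mol at ωB97M-V/def2-TZVP//B3LYP-D3(BJ)/def2-SVP in the gas phase, in electronic energy, between the reactant and the product, each at its lowest located minimum.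

Next comes the geometry, bond by bond. The bond to selenium starts from C7-Se3 measuring 2.03 Å at the reactant end of the path. The optimised structure then has C7-Se3 measuring 2.43 Å at the transition state. The forecast of 2.45 Å for C7-Se3 is 0.02 Å longer than the calculated value and counts as a hit. On the oxygen side, the computed saddle point has C1-O5 measuring 2.07 Å. The forecast of 2.15 Å for C1-O5 is 0.08 Å longer than the calculated value and counts as a hit. The path carries this contact on to C1-O5 measuring 1.42 Å at the product end of the path.

How far have the bonds come? The bond orders are of Wiberg's kind, in the IAO basis and the charges are IAO charges, at B3LYP-D3(BJ)/def2-SVP. The two bonds drawn as changing appear as C1-O5 with a bond order of 0.36 at the transition state and C7-Se3 with a bond order of 0.46. The other ring bonds appear as C6-C7 with a bond order of 1.34, C1-C6 with a bond order of 1.44 and Se3-O5 with a bond order of 1.16. Selenium carries 1.08 e on Se3 at the reactant end of the path, set beside 0.77 e on Se3 at the transition state. Its oxygen carries -0.86 e on O5 at the reactant end of the path, set beside -0.71 e on O5 at the transition state. The carbon that receives the oxygen carries -0.27 e on C1 at the reactant end of the path, set beside -0.17 e on C1 at the transition state. The carbon that leaves selenium carries -0.40 e on C7 at the reactant end of the path, set beside -0.30 e on C7 at the transition state. C1-O5 has covered 35% of the way to its product bond order, and C7-Se3 has covered 42% of the way to its product bond order. The two forming and breaking bonds have made 38% of their change in bond order on average. The blind forecast that the transition state would be early holds: this is an early transition state.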